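The starting ring `N[C:5]1=[N:4]C[CH:6]=[C:3]1N` has five members: C5, N4, an unlabelled methylene carbon, C6 and C3. C5 carries an amino group and is drawn with a double bond to N4; C3 carries the second amino group and is drawn with a double bond to C6, which bears one hydrogen. The methylene carbon sits between N4 and C6, so these two atoms are already linked through one carbon. In the product `N[C:5]1=[C:3](N)[CH:6]2C[N:4]12` they are bonded directly. C6-N4 forms, and with the methylene carbon it closes a three-membered ring joined to a four-membered ring of C5, C3, C6 and N4. The drawn double bonds relocate in the same step: C3-C6 drops to a single bond, C5-C3 rises to a double bond, and C5-N4 drops to a single bond. Both amino groups stay where they were.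

The saddle point and the minima on both sides of it were optimised at B3LYP-D3(BJ)/def2-SVP in the gas phase, and every other level enters as a single point on those structures. Three questions are open. How high is the climb to the saddle point? What does the dispersion term contribute to it? How far does the number depend on the level named with it?

On conventions, what follows is electronic energy at B3LYP-D3(BJ)/def2-SVP in the gas phase wherever nothing else is named, with each barrier counted from the minimum at the reactant end of the path. For the dispersion term, at B3LYP-D3(BJ)/def2-SVP, in electronic energy, the D3(BJ) dispersion term moves the barrier, counted from the minimum at the reactant end of the path, by 0.9 kcal/mol, which counts as about the same. The next level in turn differs in both its density functional and its basis set: going from B3LYP-D3(BJ)/def2-SVP to M06-2X/def2-TZVP//B3LYP-D3(BJ)/def2-SVP, in electronic energy in the gas phase, moves the barrier, counted from the minimum at the reactant end of the path, by 0.6 kcal/mol, which counts as about the same. For the remaining level, going from B3LYP-D3(BJ)/def2-SVP to ωB97M-V/def2-TZVP//B3LYP-D3(BJ)/def2-SVP, in electronic energy in the gas phase, lowers the barrier, counted from the minimum at the reactant end of the path, by 1.1 kcal/mol.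

With the shifts stated, the heights themselves can be set side by side for this one saddle point: the barrier in electronic energy above the minimum at the reactant end of the path in the gas phase, always with the saddle point and the minima on both sides as optimised at B3LYP-D3(BJ)/def2-SVP, comes to 85.9 kcal/mol at B3LYP-D3(BJ)/def2-SVP, 85.0 kcal/mol at B3LYP/def2-SVP, 85.3 kcal/mol at M06-2X/def2-TZVP and 84.8 kcal/mol at ωB97M-V/def2-TZVP.

How does the bicyclic product stand against the starting ring? At the geometry's own level the calculation finds a reaction energy of 65.2 kcal/mol in electronic energy between the minima at the two ends of the path at B3LYP-D3(BJ)/def2-SVP in the gas phase. Leaving out the dispersion term yields a reaction energy of 64.0 kcal/mol in electronic energy between the minima at the two ends of the path at B3LYP/def2-SVP//B3LYP-D3(BJ)/def2-SVP in the gas phase. The third level returns a reaction energy of 59.1 kcal/mol in electronic energy between the minima at the two ends of the path at M06-2X/def2-TZVP//B3LYP-D3(BJ)/def2-SVP in the gas phase. The fourth level has a reaction energy of 61.0 kcal/mol in electronic energy between the minima at the two ends of the path at ωB97M-V/def2-TZVP//B3LYP-D3(BJ)/def2-SVP in the gas phase.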